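The bonds to make and break sit at boron in `CC[B:7](CC)[C@H:3]1[CH:1]=[CH:4][CH:6]=[C:5]1OC`: B7-C3 has to break, and B7 has to form a new bond to another ring carbon. The drawn molecule has a ring of five carbons with two double bonds in it, a methoxy group on one ring carbon and, on the neighbouring ring carbon, a boron atom that carries two ethyl groups. B7 stands on C3. Two ring carbons flank C3: C5 carries the methoxy group and C1 carries a hydrogen.

One route is the shift onto the substituted carbon, `CC[B:7](CC)[C@H:3]1[CH:1]=[CH:4][CH:6]=[C:5]1OC>>CC[B:7](CC)[C:5]1(OC)[CH:3]=[CH:1][CH:4]=[CH:6]1`. There B7-C5 forms and B7-C3 breaks. Around the ring, C3-C1 rises to a double bond, C4-C6 rises to a double bond, C5-C6 drops to a single bond and C4-C1 drops to a single bond. In the product, C5 holds both boron and oxygen.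

The other route is the shift away from the group, `CC[B:7](CC)[C@@H:3]1[CH:1]=[CH:4][CH:6]=[C:5]1OC>>CC[B:7](CC)[C@H:1]1[CH:3]=[C:5](OC)[CH:6]=[CH:4]1`. Both drawings use the same atom labels. Their reactants are drawn as mirror images, but either enantiomer can take either route. Here B7-C1 forms and B7-C3 breaks. C3-C5 rises to a double bond, C4-C6 rises to a double bond, C1-C4 drops to a single bond and C6-C5 drops to a single bond. The methoxy group stays on a doubly bonded ring carbon, and C1 now holds boron.

The two routes share the bond that breaks. They differ in the carbon that receives boron: C5 with its methoxy group, or C1 with its hydrogen. Bond orders are Wiberg bond orders in the IAO basis and charges are IAO charges, at B3LYP-D3(BJ)/def2-SVP. What does each transition state look like, how far has each boron bond come, and how high is each barrier?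

With B7 moving toward C5, the optimised structure shows B7-C5 at 1.75 Å and B7-C3 at 1.94 Å at the transition state of the shift onto the substituted carbon path. With B7 moving toward C1, the calculation has B7-C1 at 1.84 Å and B7-C3 at 1.68 Å at the transition state of the shift away from the group path.

Now the heights of the two barriers. Unless the sentence names something else, read every energy as electronic energy at ωB97M-V/def2-TZVP on geometries from B3LYP-D3(BJ)/def2-SVP in the gas phase and every barrier as measured from the reactant at its lowest located minimum. Set side by side, going from the shift away from the group path to the shift onto the substituted carbon path raises the barrier in electronic energy above the reactant at its lowest located minimum at ωB97M-V/def2-TZVP//B3LYP-D3(BJ)/def2-SVP in the gas phase by 12.1 kcal/mol, from 2.6 kcal/mol to 14.7 kcal/mol. The shift away from the group path is favoured over the shift onto the substituted carbon path, of the paths computed. For comparison, the barrier in electronic energy above the reactant at its lowest located minimum at B3LYP-D3(BJ)/def2-SVP in the gas phase on the shift onto the substituted carbon path, 15.6 kcal/mol, is higher than that on the shift away from the group path, 2.9 kcal/mol. Where do the two products lie against the reactant? The reaction energy in electronic energy between the reactant and the product, each at its lowest located minimum at ωB97M-V/def2-TZVP//B3LYP-D3(BJ)/def2-SVP in the gas phase on the shift away from the group path, 0.6 kcal/mol, is lower than that on the shift onto the substituted carbon path, 10.6 kcal/mol.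

In what do the two transition states differ? Does each one stand near its reactant or near its product? The transition state of the shift away from the group path is early, and the transition state of the shift onto the substituted carbon path is late. Which of the two boron bonds has come further on the route toward C1? B7-C1 is further along than B7-C3 at the transition state of the shift away from the group path.

Next, how is charge shared out over boron and the carbon it leaves? The charge on B7 at the transition state of the shift away from the group path, 0.23 e, is more negative than that at the transition state of the shift onto the substituted carbon path, 0.27 e. The charge on C3 at the transition state of the shift onto the substituted carbon path, -0.18 e, is more positive than that at the transition state of the shift away from the group path, -0.25 e. On the carbon taking up boron, the optimised structures have 0.13 e on C5 at the transition state of the shift onto the substituted carbon path and -0.20 e on C1 at the transition state of the shift away from the group path.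

What about the bond that breaks on both routes? B7-C3 at the transition state of the shift away from the group path, 1.68 Å, is shorter than that bond at the transition state of the shift onto the substituted carbon path, 1.94 Å. Does the barrier go along with that distance here?

In this pair the lower barrier in electronic energy above the reactant at its lowest located minimum at ωB97M-V/def2-TZVP//B3LYP-D3(BJ)/def2-SVP in the gas phase goes with the shorter B7-C3 distance at the transition state.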